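Which bond moves first in this step, the one that breaks or the one that forms?

The step as drawn is `c1coc(S[C:9]([O:5][CH2:6][CH:8]=[CH2:1])=[S:3])c1>>c1coc(S[C:9](=[O:5])[S:3][CH2:1][CH:8]=[CH2:6])c1`.

The step drawn here, read from left to right, is a [3,3] rearrangement of an O-allylic thiono compound to the S-allylic thiolo compound, drawn as one step.

I read the left side. C9 has three neighbours: O5, S3 through a double bond, and a sulfur that leads to a furan ring. O5 holds a three-carbon chain, C6, C8, C1, with the double bond between C8 and C1. On the right the chain hangs on S3 through C1, and C9 carries O5 through a double bond. C9 keeps its sulfur link to the furan ring on both sides. So S3-C1 forms and O5-C6 breaks. C6-C8 rises to a double bond and C8-C1 drops to a single bond. C9-O5 rises to a double bond and S3-C9 drops to a single bond. I trace the loop: S3, C9, O5, C6, C8, C1. That is my whole set of reacting atoms.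

Now the open questions. How long are the two key bonds at the saddle point? Does anything stop on the way?

I take the two ends of the path. On the left the calculation has O5-C6 at 1.45 Å at the reactant end of the path. On the right it has S3-C1 at 1.85 Å at the product end of the path. The optimised saddle point has lengths of 2.61 Å for S3-C1 and 1.90 Å for O5-C6 at the transition state. The ring of six reacting atoms is a boat.

I need a measure of progress. By bond order is meant the Wiberg bond order in the IAO basis, by charge the IAO charge, at B3LYP-D3(BJ)/def2-SVP. How far has each bond come? O5-C6 stands at 52% of its change in bond order at the transition state, and S3-C1 stands at 29% of its change in bond order. As for the sequence, along the path O5-C6 changes before S3-C1.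

And the two bonds at C9? The saddle point carries a bond order of 1.46 for C9-O5 at the transition state and a bond order of 1.42 for S3-C9.

Does O5 take up charge as its bond to C6 stretches? The calculation has -0.29 e on O5 at the reactant end of the path and -0.37 e on O5 at the transition state. And the carbon at the other end of the chain? For that atom I find -0.26 e on C1 at the reactant end of the path and -0.18 e on C1 at the transition state.

Is there a halt on the way, and where between the two ends does the saddle point stand? The path has a single stage, and the saddle point is central.

Now the height of the step. What follows is free energy (harmonic, 1 atm) at B3LYP-D3(BJ)/def2-TZVP on geometries from B3LYP-D3(BJ)/def2-SVP in the gas phase, with each barrier counted from the minimum at the reactant end of the path, wherever nothing else is named. Keeping the structures of the saddle point and of the minima on both sides as B3LYP-D3(BJ)/def2-SVP gave them, the barrier in free energy (harmonic, 1 atm) above the minimum at the reactant end of the path in the gas phase is 23.3 kcal/mol at B3LYP-D3(BJ)/def2-SVP, 28.6 kcal/mol at M06-2X/6-311+G(d,p), 29.9 kcal/mol at M06-2X/def2-TZVP, 27.3 kcal/mol at ωB97X-D/6-311+G(d,p) and 21.9 kcal/mol at B3LYP-D3(BJ)/def2-TZVP.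

What does a surrounding continuum do to the climb? At B3LYP-D3(BJ)/def2-SVP, in electronic energy, the SMD (solvation model based on density) continuum model of acetonitrile in place of the gas phase lowers the barrier, counted from the reactant at its lowest located minimum, by 2.0 kcal/mol. I check a second continuum too. At B3LYP-D3(BJ)/def2-SVP, in electronic energy, the SMD (solvation model based on density) continuum model of toluene in place of the gas phase lowers the barrier, counted from the reactant at its lowest located minimum, by 1.1 kcal/mol.

Where does the step end? The calculation closes it with a reaction energy of -17.2 kcal/mol at B3LYP-D3(BJ)/def2-TZVP//B3LYP-D3(BJ)/def2-SVP in the gas phase, in free energy (harmonic, 1 atm), between the minima at the two ends of the path.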